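`Br[c:8]1o[cH:7][cH:6][cH:4]1.C[C:9](C=O)=[CH2:1]`

Two new bonds have to be made, C8-C1 forms and C7-C9 forms, when `Br[c:8]1[cH:4][cH:6][cH:7]o1` and `[CH2:1]=[C:9](C)C=O` combine to `C[C@@:9]1(C=O)[CH2:1][C@@:8]2(Br)[CH:4]=[CH:6][C@@H:7]1O2`. C8 is the ring carbon that bears bromine and C7 is the carbon on the other side of the ring oxygen. C1 is the methylene end of the alkene, and C9 carries the methyl group and the aldehyde group. Within the five-membered ring C8-C4 drops to a single bond and C6-C7 drops to a single bond, while C4-C6 rises to a double bond. In the alkene partner C1-C9 drops to a single bond. The reacting atoms form a ring of six atoms at the transition state, which is exo, with the aldehyde partner s-cis. How high does this saddle point lie, and in which sense of the word? An energy needs a convention, and what follows is electronic energy at ωB97M-V/def2-TZVP on geometries from B3LYP-D3(BJ)/def2-SVP in the gas phase wherever nothing else is named, with each barrier counted from the separated molecules. In that convention the saddle point has a barrier of 22.1 kcal/mol in electronic energy above the separated molecules at ωB97M-V/def2-TZVP//B3LYP-D3(BJ)/def2-SVP in the gas phase. What does the vibrational ground state add? With it the calculation finds a barrier of 23.2 kcal/mol in electronic energy with zero-point energy above the separated molecules at ωB97M-V/def2-TZVP//B3LYP-D3(BJ)/def2-SVP in the gas phase. The thermal terms come next, and going from electronic energy to enthalpy at B3LYP-D3(BJ)/def2-SVP in the gas phase moves the barrier, counted from the separated molecules, by 0.4 kcal/mol, which counts as about the same. The free energy of activation is the difference in free energy between the transition state and the chosen starting point, and it is the quantity that enters the rate constant in transition state theory. For this step the harmonic treatment yields a barrier of 36.7 kcal/mol in free energy (harmonic, 1 atm) above the separated molecules at ωB97M-V/def2-TZVP//B3LYP-D3(BJ)/def2-SVP in the gas phase. The standard state is a further choice, and the other one leads to a barrier of 34.8 kcal/mol in free energy (harmonic, 1 M) above the separated molecules at ωB97M-V/def2-TZVP//B3LYP-D3(BJ)/def2-SVP in the gas phase. How are the low vibrational modes handled? Treated otherwise, they lead to a barrier of 37.0 kcal/mol in free energy (low modes after Grimme, 1 atm) above the separated molecules at ωB97M-V/def2-TZVP//B3LYP-D3(BJ)/def2-SVP in the gas phase. Both changes applied at once leave a barrier of 35.1 kcal/mol in free energy (low modes after Grimme, 1 M) above the separated molecules at ωB97M-V/def2-TZVP//B3LYP-D3(BJ)/def2-SVP in the gas phase. The remaining question concerns the level of theory on fixed geometries: with the saddle point and the minima on both sides kept as optimised at B3LYP-D3(BJ)/def2-SVP, the barrier in electronic energy above the separated molecules in the gas phase comes to 17.3 kcal/mol at B3LYP-D3(BJ)/def2-SVP, 26.1 kcal/mol at B3LYP/6-31G(d), 21.1 kcal/mol at B3LYP-D3(BJ)/def2-TZVP, 14.3 kcal/mol at PBE0-D3(BJ)/def2-SVP and 22.1 kcal/mol at ωB97M-V/def2-TZVP. Each of these can be set against the level that produced the geometry. For the triple-zeta basis, going from B3LYP-D3(BJ)/def2-SVP to B3LYP-D3(BJ)/def2-TZVP//B3LYP-D3(BJ)/def2-SVP, in electronic energy in the gas phase, raises the barrier, counted from the separated molecules, by 3.7 kcal/mol. For the other hybrid functional, going from B3LYP-D3(BJ)/def2-SVP to PBE0-D3(BJ)/def2-SVP//B3LYP-D3(BJ)/def2-SVP, in electronic energy in the gas phase, lowers the barrier, counted from the separated molecules, by 3.0 kcal/mol. For the remaining level, going from B3LYP-D3(BJ)/def2-SVP to B3LYP/6-31G(d)//B3LYP-D3(BJ)/def2-SVP, in electronic energy in the gas phase, raises the barrier, counted from the separated molecules, by 8.8 kcal/mol.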